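Two schemes lie in front of me, the first reaction `O[N:7]([N:11]=[O:13])[CH2:1][CH3:3]>>O[N:7]=[CH2:1].[O:13]=[N:11][CH3:3]` and the second reaction `C[C@H:10](O)[CH:8](O)[OH:5]>>O[CH:8]=[O:5].C[CH2:10]O`. I read them the way I read any scheme from a colleague: what goes in, which bonds go, which bonds appear, and what stands on the page at the end that was missing at the start.

Start with the first reaction and its starting material, `[CH3:3][CH2:1][N:7](O)[N:11]=[O:13]`. Nitrogen N7 stands at the centre and carries three groups: a hydroxy group, an ethyl group and a nitroso group. The ethyl group is made of C1, the methylene carbon bonded to N7, and C3, the methyl carbon at the end of the chain. The nitroso group is N11 double-bonded to O13, and N11 hangs directly on N7.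

Which bonds go? C1-C3, the carbon-carbon bond of the ethyl group, breaks, and so does N7-N11, the bond between the two nitrogens. C3-N11 forms, and the methyl carbon ends up on the nitroso nitrogen. C1-N7 rises to a double bond. The nitroso group has changed its partner: it starts on nitrogen and finishes on carbon. The hydroxy group stays on N7 throughout. What stands on the page at the end is `[CH2:1]=[N:7]O`, with its new carbon-nitrogen double bond, and `[CH3:3][N:11]=[O:13]`, a nitroso group on a methyl group. The hydrogens of the starting material sit on C1, on C3 and on the hydroxy oxygen, and each stays on the atom that carries it in the drawing. In the calculation the transition state has C1, C3, N7 and N11 in a ring of four atoms, with O13 outside it.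

All barriers here stand at ωB97M-V/def2-TZVP on geometries from B3LYP-D3(BJ)/def2-SVP in the gas phase; each barrier is counted from the minimum at the reactant end of the path. Zero-point and thermal terms come from a frequency calculation at B3LYP-D3(BJ)/def2-SVP, at 298.15 K. From electronic energy to free energy, the first reaction's barrier in kcal/mol reads 83.1 (electronic energy), 79.5 (zero-point energy added), 79.9 (enthalpy), 79.5 (free energy, harmonic, 1 atm), 79.4 (free energy, low modes after Grimme, 1 M).

The second reaction starts from `C[C@H:10](O)[CH:8](O)[OH:5]`, a three-carbon chain with three hydroxy groups and nitrogen nowhere in it. At one end stands a methyl group. In the middle stands C10, with a hydroxy group and a hydrogen, drawn as a stereocentre with a set configuration. At the other end stands C8, with two hydroxy groups, and one of these is O5 with its hydrogen H5. Hydrogens sit on the methyl carbon, on C10, on C8 and on all three hydroxy oxygens, and H5 is the one among them whose bonds change.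

Here O5-H5 breaks and C8-C10 breaks, and C10-H5 forms. Hydrogen H5 goes from O5 over to C10, and the chain comes apart between C8 and C10. C8-O5 rises to a double bond. At the end, C8 with its two oxygens is `[O:5]=[CH:8]O`, formic acid, and C10 with its methyl group and its hydroxy group is `C[CH2:10]O`, ethanol. C10 now carries two hydrogens, and the stereocentre drawn at the start is gone. At the transition state the reacting atoms C8, C10, O5 and H5 form a ring of four atoms.

The barrier of the second reaction, kind by kind, in kcal/mol: 84.1 (electronic energy), 78.9 (with zero-point energy), 79.1 (enthalpy), 78.1 (free energy, harmonic, 1 atm), 78.4 (free energy, low modes after Grimme, 1 M).

From 1 atm to 1 M neither free-energy barrier moves: in each reaction one species becomes one saddle point. The low modes' treatment after Grimme moves the first reaction's barrier by about -0.2 and the second's by about +0.4 kcal/mol in the last step, apart from the standard state.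

Now the two schemes next to each other. Each one loses a carbon-carbon bond from a short chain. Each ends with a new double bond at a carbon that held a single bond to its neighbour at the start: carbon to nitrogen in the first reaction, carbon to oxygen in the second. What travels is another matter. In the first reaction a nitroso group moves from nitrogen to carbon, and in the second a hydrogen moves from oxygen to carbon. The two schemes part ways in much else too, starting with the nitrogens of the first reaction and the hydroxy groups of the second. Side by side on the page, in the second reaction a hydrogen is among the atoms whose bonds form or break, in the first reaction none is; both start from one molecule and end as more than one; the two are paired because their electronic barriers lie within 5.0 kcal/mol, their heavy atoms within three, they share no molecule and are not of one class.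

The two barriers lie within 1.0 kcal/mol of each other at both ends of the series, in electronic energy and in free energy (low modes after Grimme, 1 M).

Zero-point energy changes the first reaction's barrier less the second's by +1.6, the step to enthalpy by +0.2, the step to free energy by +0.6 and the last step by -0.4 kcal/mol: +2.0 kcal/mol in all, from -1.0 kcal/mol in electronic energy to +1.0 kcal/mol in free energy (low modes after Grimme, 1 M); a plus raises the first reaction's barrier against the second's.

Of the four steps zero-point energy moves the gap most; that step leads in 81 of every 100 pairs of this kind (a hydrogen at the changing bonds in one reaction alone; both from one molecule to more than one) chosen as this one is, computed alike, in which one step leads at all.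

With zero-point energy the second reaction's barrier changes by -5.2 and the first reaction's by -3.6 kcal/mol: the lower step is the second reaction's.

In the drawn triol, O5-H5 breaks in a hydroxy group on C8, the carbon at the end of the chain.

Counted off the drawings, the first reaction has six bonds to hydrogen at its start and the second eight.

The first reaction has six modes above 2,500 cm-1 in the reactant and six at the saddle point; the second has eight and seven; in both the first count equals the number of bonds to hydrogen atoms; the second reaction has one such mode fewer at its saddle point and one bond to hydrogen that breaks, O5-H5; the first reaction has none fewer and none that breaks.

Of the two zero-point steps the modes above 2,500 cm-1 give +1.2 in the first reaction and -5.8 kcal/mol in the second, the lower in the second reaction; all other modes together give -4.8 in the first and +0.6 kcal/mol in the second.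

In this pair, as in 82 of 100 of its kind, the lower zero-point step is that of the reaction with a hydrogen among the atoms whose bonds form or break; here every pair of the kind is counted, whichever step leads, and only the two zero-point steps are compared.

The modes above 2,500 cm-1 are the stretches of the bonds to hydrogen; in the second reaction the hydrogen whose bond breaks has no such stretch at the saddle point, and that stretch's zero-point energy comes off the barrier; all other modes together close again 5.4 kcal/mol of the gap of 7.0 kcal/mol that the modes above 2,500 cm-1 put between the two zero-point steps.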